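`COC(=O)O[CH:8]=[CH2:6].CC(C)[C:1](=[O:5])[O:2][OH:4]>>COC(=O)O[C@H:8]1[CH2:6][O:4]1.CC(C)[C:1]([OH:5])=[O:2]`

`FC(F)(F)C(F)(F)[CH:8]=[CH2:6].CC(C)[C:1](=[O:5])[O:2][OH:4]>>FC(F)(F)C(F)(F)[C@@H:8]1[CH2:6][O:4]1.CC(C)[C:1]([OH:5])=[O:2]`

As drawn, from left to right, either reaction is an epoxidation of an alkene by a peracid (the Prilezhaev reaction).

The single change between the two structures is the group on C8. The methoxycarbonyloxy member bears a methoxycarbonyloxy group, joined to C8 through an oxygen atom that leads on to a carbonyl carbon with a methoxy group. The pentafluoroethyl member bears a pentafluoroethyl group, joined to C8 through a carbon that carries two fluorine atoms and a trifluoromethyl group. Each alkene is terminal: C6 is a methylene end, and C8 carries one hydrogen besides the group. The oxidant in both reactions is isobutyric peracid, with an isopropyl group on the carbonyl carbon C1, the carbonyl oxygen O5, and the peroxy chain O2-O4 ending in H4. Oxygen O4 passes to the alkene: C6-O4 and C8-O4 form, while O4-O2 and O4-H4 break. H4 passes to O5, where the new bond H4-O5 forms. In the alkene, C6-C8 drops to a single bond; in the peracid, C1-O5 drops to a single bond and O2-C1 rises to a double bond. The changed group stands directly on a reacting atom: C8 is one end of the new C8-O4 bond, and C6 bears no substituent. The products are isobutyric acid and an epoxide carrying the changed group on C8. The epoxide ring has three members: two carbons and one oxygen.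

A gap is called only where it is larger than 1.0 kcal/mol; the barriers are told in electronic energy, in the gas phase; a barrier means, for both members, the height above the separated molecules; the geometries come from B3LYP-D3(BJ)/def2-SVP for both levels.

For the methoxycarbonyloxy member the barrier at M06-2X/def2-TZVP is 29.9 kcal/mol, for the pentafluoroethyl member it is 34.3 kcal/mol; the methoxycarbonyloxy member's is the lower by 4.4 kcal/mol.

At ωB97M-V/def2-TZVP, the methoxycarbonyloxy member has a barrier of 25.8 kcal/mol and the pentafluoroethyl member one of 29.8 kcal/mol: the two lie 4.0 kcal/mol apart, and the methoxycarbonyloxy member has the lower barrier.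

The change from M06-2X/def2-TZVP to ωB97M-V/def2-TZVP moves the methoxycarbonyloxy member's barrier by -4.1 kcal/mol and the pentafluoroethyl member's by -4.5 kcal/mol; the gap between the two, counted as the pentafluoroethyl member's barrier less the methoxycarbonyloxy member's, changes from +4.4 kcal/mol to +4.0 kcal/mol, by 0.4 kcal/mol.

Among 570 counted pairs that 412 reactions of the class form, a gap moves by 0.2 kcal/mol in the median where a barrier moves by 4.1 kcal/mol (sizes alone), and by 0.5 kcal/mol or less in eight pairs of ten; the order that is called at M06-2X/def2-TZVP, in 443 pairs, stands at ωB97M-V/def2-TZVP in 422, is turned round in none and is too close to call in 21; the count holds this pair too.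

With a further pair of the class in view, the gap at ωB97M-V/def2-TZVP is usually found within 0.5 kcal/mol of the gap at M06-2X/def2-TZVP; against a gap's 0.2 kcal/mol, a barrier's own median move is 4.1 kcal/mol: twice as much or more; these numbers leave aside how near either level comes to the truth.

This pair's gap moves by 0.4 kcal/mol, within the 0.5 kcal/mol that eight of ten keep; the pair's order holds: the methoxycarbonyloxy member has the lower barrier at M06-2X/def2-TZVP and at ωB97M-V/def2-TZVP.

How often such an estimate holds was counted on some computed cases of the class; for further cases it may hold less often.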